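Which bonds have to be made and broken in `C[C:7](=[CH2:5])[C:1](c1ccccc1F)=[N+:8]=[N-:9]>>C[C:7]1=[C:1](c2ccccc2F)[N:8]=[N:9][CH2:5]1`, and how far does the barrier of this step move between two kinds of calculation?

As drawn, from left to right, this step is a 1,5-electrocyclisation of a vinyldiazo compound to a 3H-pyrazole. One bond has to be made, C5-N9, and nothing has to break outright; the other changes are changes of bond order along the chain of atoms C5, C7, C1, N8, N9. The reactant is a diazo compound whose diazo carbon, C1, carries an ortho-fluorophenyl ring and the alkenyl carbon C7. N8 is the inner diazo nitrogen, with a formal positive charge, and N9 is the terminal one, with a formal negative charge. C7 bears a methyl group and is doubly bonded to C5, a methylene end with two hydrogens. N9 and C5 are the two ends of the chain. In the product, `C[C:7]1=[C:1](c2ccccc2F)[N:8]=[N:9][CH2:5]1`, the new C5-N9 bond closes a five-membered ring that holds both nitrogens, and the formal charges are gone. C5-C7 and C1-N8 drop to single bonds, and C7-C1 rises to a double bond, with the methyl group on C7 and the ortho-fluorophenyl ring on C1.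

Electronic energies in the gas phase, barriers from the reactant at its lowest located minimum; both levels on geometries from B3LYP-D3(BJ)/def2-SVP. 23.7 kcal/mol at B3LYP/def2-SVP, 23.4 kcal/mol at B3LYP-D3(BJ)/def2-SVP: this step's barrier moves by -0.3 kcal/mol between the two. Its class, 65 steps computed alike, has a median of -0.3 kcal/mol for that change, with eight of ten from -0.7 kcal/mol to -0.1 kcal/mol: this step lies inside that span. The class's median move is small, -0.3 kcal/mol, so it is the allowance that counts; for a next step of this class computed alike, add the class's median to its barrier at B3LYP/def2-SVP and allow 0.4 kcal/mol either way for the barrier at B3LYP-D3(BJ)/def2-SVP: it held in eight of ten or more of these steps. This step's own barriers, 23.7 kcal/mol at B3LYP/def2-SVP and 23.4 kcal/mol at B3LYP-D3(BJ)/def2-SVP, differ by 0.3 kcal/mol; adding the median gives 23.4 kcal/mol and leaves 0.0 kcal/mol: within the allowance. This step does not belong to the 65 steps counted.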